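`CO[C:7]1=[C:3](OC)[C@@H:1](c2ccco2)[C:9]1=O`

Which groups sit at the reacting atoms? A methoxy group stands on C7 and another on C3, C1 carries a hydrogen and a furan ring, and C9 carries the carbonyl oxygen. The reaction as drawn is `CO[C:7]1=[C:3](OC)[C@@H:1](c2ccco2)[C:9]1=O>>CO[C:7](/[C:3](OC)=[CH:1]\c1ccco1)=[C:9]=O`.

The step drawn here, read from left to right, is an electrocyclic ring opening of a cyclobutenone to a vinylketene.

What are the two molecules? On the left, `COC1=C(OC)[C@@H](c2ccco2)C1=O` is a four-membered carbon ring with one ring double bond and a ketone carbonyl, and the ring carbon bearing the furan is a stereocentre as drawn. On the right, `COC(=C=O)/C(=C\c1ccco1)OC` is an open chain with a ketene group at one end and the furan ring at the other.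

Which bond is gone, and which are new? C9-C1 breaks, and the ring opens. The product side has no bond between atoms that are unbonded in the reactant.

What becomes of the remaining ring bonds? C9-C7 rises to a double bond, and C9 now has double bonds to C7 and to its oxygen. C3-C1 rises to a double bond. C7-C3 drops to a single bond.

How is the new double bond arranged? C7 and the furan ring stand on the same side of C3-C1 as drawn, with the methoxy group of C3 on the opposite side.

For both reaction energies the reactant side's energy is taken off the product side's: a difference between the minima at the two ends of the path; the class is one in which one molecule becomes another; energies, geometries and harmonic frequencies alike come from B3LYP-D3(BJ)/def2-SVP, gas phase.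

This step's reaction energy: 14.5 kcal/mol in electronic energy, 13.2 kcal/mol with zero-point energy; the correction is -1.3 kcal/mol.

Every vibration keeps some energy even at absolute zero, its zero-point energy; as many molecules leave as entered, and what changes is how stiff the vibrations are.

Taking every class together, over 550 computed steps in which one molecule becomes another, none larger than 23 non-hydrogen atoms, the median of the corrections is +0.3 kcal/mol and four in five fall between -1.0 kcal/mol and +2.1 kcal/mol; for a step whose class is not counted, that gives: the electronic reaction energy as it stands, margin 1.8 kcal/mol.

For the 127 steps counted in this class alone the correction has a median of -0.9 kcal/mol and spans -1.3 kcal/mol to -0.5 kcal/mol in four cases of five; the step told here stands at the lower end of that range.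

On a further step of the class the estimate of the reaction energy with zero-point energy is its electronic reaction energy less 0.9 kcal/mol, give or take 0.4 kcal/mol (how far that range reaches from its median); the two margins come from how far the corrections scatter; the error of the level itself is in neither.

Worked on this step, the rule by the count of molecules keeps 14.5 kcal/mol; computed: 13.2 kcal/mol; 1.3 kcal/mol apart, inside the count's margin of 1.8 kcal/mol.

Worked with the class's median, 14.5 kcal/mol less 0.9 kcal/mol comes to 13.6 kcal/mol, 0.4 kcal/mol from the computed 13.2 kcal/mol, inside the class's margin of 0.4 kcal/mol; the nearer estimate is the class's.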